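`C[C:4](C)=[C:5](N)[O:6][C:2](C)(C)[CH3:1]`

A: Start with the ring of six reacting atoms at the saddle point: C1, C2, O6, C5, C4 and H1. In `C[C:4](C)=[C:5](N)[O:6][C:2](C)(C)[CH3:1]` the oxygen O6 links C5 to the quaternary carbon C2, and C1 is a methyl carbon on C2 that carries H1.

B: Read the changes off the drawn structures for me.

A: C1-H1 breaks and C4-H1 forms, which moves the hydrogen across to C4. C2-O6 breaks, and that splits the molecule in two. C2-C1 rises to a double bond, C5-O6 rises to a double bond, and C5-C4 drops to a single bond.

B: That leaves the alkene `C=C(C)C` and the amide `CC(C)C(N)=O`. Where were the geometries found?

A: The saddle point and the minima on both sides were optimised at B3LYP-D3(BJ)/def2-SVP in the gas phase. The two other levels are single points on those structures.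

B: Then my questions are these. What does going from the geometry's own level to each of the others do to the barrier? How high is the barrier at each one? And what happens to the reaction energy?

A: A convention comes before any energy: unless something else is named, an energy here is an electronic energy at B3LYP-D3(BJ)/def2-SVP in the gas phase, and a barrier is counted from the minimum at the reactant end of the path.

B: Fine. Take the level with the same basis set to begin with.

A: For that one, set against B3LYP-D3(BJ)/def2-SVP, B3LYP/def2-SVP//B3LYP-D3(BJ)/def2-SVP raises the barrier, counted from the minimum at the reactant end of the path, by 1.4 kcal/mol, both in electronic energy in the gas phase.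

B: And the level that changes both parts of its name?

A: There, set against B3LYP-D3(BJ)/def2-SVP, ωB97M-V/def2-TZVP//B3LYP-D3(BJ)/def2-SVP raises the barrier, counted from the minimum at the reactant end of the path, by 7.2 kcal/mol, both in electronic energy in the gas phase.

B: Now the barriers themselves, in the same order.

A: For this step, the barrier in electronic energy above the minimum at the reactant end of the path in the gas phase, always with the saddle point and the minima on both sides as optimised at B3LYP-D3(BJ)/def2-SVP, comes to 29.0 kcal/mol at B3LYP-D3(BJ)/def2-SVP, 30.5 kcal/mol at B3LYP/def2-SVP and 36.2 kcal/mol at ωB97M-V/def2-TZVP.

B: That settles the climb. The reaction energies belong apart from it, again beginning with the geometry's own level.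

A: Between `CC(C)=C(N)OC(C)(C)C` and the pair of products the calculation finds a reaction energy in electronic energy between the minima at the two ends of the path at B3LYP-D3(BJ)/def2-SVP in the gas phase that comes to -12.0 kcal/mol.

B: Next the single point with the same basis set.

A: It yields a reaction energy in electronic energy between the minima at the two ends of the path at B3LYP/def2-SVP//B3LYP-D3(BJ)/def2-SVP in the gas phase that comes to -12.8 kcal/mol.

B: And the remaining level?

A: That single point has a reaction energy in electronic energy between the minima at the two ends of the path at ωB97M-V/def2-TZVP//B3LYP-D3(BJ)/def2-SVP in the gas phase that comes to -12.2 kcal/mol.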